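`COC(=O)[C:3]1=[C:4](C(F)(F)F)[C@H:1]2[O:9][C:11](=O)[C@:6]1(Cl)[CH:7]=[CH:10]2`

The reacting atoms of this bicyclic lactone carry very different groups. C1 bears one hydrogen and the ring oxygen O9, and it is bonded to C10 and to C4, and C4 carries the trifluoromethyl group. C6 bears chlorine and the carbonyl carbon C11, and it is bonded to C7 and to C3, and C3 carries the methyl ester group. A double bond joins C3 to C4, and a second double bond joins C7 to C10. The bridge of O9 and C11 spans C1 and C6. The step runs as `COC(=O)[C:3]1=[C:4](C(F)(F)F)[C@H:1]2[O:9][C:11](=O)[C@:6]1(Cl)[CH:7]=[CH:10]2>>O=[C:11]=[O:9].COC(=O)[c:3]1[c:6](Cl)[cH:7][cH:10][cH:1][c:4]1C(F)(F)F`. As drawn, from left to right, this step is a retro-Diels-Alder loss of carbon dioxide from the bicyclic adduct of a 2-pyrone and an alkyne. As drawn, the bonds C6-C11 and C1-O9 break. O9 and C11 leave in carbon dioxide, and C1, C3, C4, C6, C7 and C10 make up a benzene ring on the product side.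

The forecaster reasoned that a benzene ring and a very stable small molecule would give a strong driving force, and that the transition state should therefore be early. The forecaster expected C1-O9 to change before C6-C11 since O9 could carry charge in a fragment like a carboxylate. The forecaster pictured one concerted stage with a single transition state. The forecaster judged that the substituents and the drive toward the benzene ring would set the height of the barrier.

Unless something else is named, an energy here is an electronic energy at B3LYP-D3(BJ)/def2-SVP in the gas phase, and a barrier is counted from the minimum at the reactant end of the path. Throughout, by bond order is meant the Wiberg bond order in the IAO basis. The bonds to watch along the path are C6-C11 and C1-O9. At 6% of the stretch of the path in which the bonds change the electronic energy at B3LYP-D3(BJ)/def2-SVP in the gas phase is 4.7 kcal/mol above the minimum at the reactant end of the path, with C6-C11 at 1.64 Å (bond order 0.80), C1-O9 at 1.59 Å (0.81).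

Where does the transition state lie? The transition state comes at 36% of the stretch of the path in which the bonds change. How high is that point? With the second functional, the calculation gives a 19.3 kcal/mol barrier in electronic energy above the minimum at the reactant end of the path at ωB97M-V/def2-TZVP//B3LYP-D3(BJ)/def2-SVP in the gas phase. The path's own figure is a 14.5 kcal/mol barrier in electronic energy above the minimum at the reactant end of the path at B3LYP-D3(BJ)/def2-SVP in the gas phase. The blind forecast of 22.0 kcal/mol for the barrier in electronic energy above the minimum at the reactant end of the path at B3LYP-D3(BJ)/def2-SVP in the gas phase was 7.5 kcal/mol too high. As for the place of the saddle point, the blind forecast that the transition state would be early does not hold: judged by how far the bond changes have come at the transition state, 41% on average (under 40% early, over 60% late), the transition state is central; the per cent of the stretch says where it lies on the way, which is another measure. The blind forecast that the path would run in one stage holds: along the path the bonds change in one stage.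

Do C6-C11 and C1-O9 change together or one after the other? The forecast that C1-O9 would change before C6-C11 along the path has the numbers leaning its way: they put C1-O9 ahead, though not by enough on every measure for a firm call. Along the same stretch, C6-C11 is half changed at 45% of the stretch of the path in which the bonds change, and C1-O9 is half changed at 39% of that stretch.

Attention returns to C6-C11 and C1-O9 on the far side of the barrier. At 98% of the stretch of the path in which the bonds change the electronic energy at B3LYP-D3(BJ)/def2-SVP in the gas phase is 25.1 kcal/mol below the minimum at the reactant end of the path, with C6-C11 at 2.43 Å (bond order 0.06), C1-O9 at 2.28 Å (0.03). The point at 98% of that stretch is not the path's end: its energy stands 32.4 kcal/mol above the minimum at the product end of the path. The step has a reaction energy of -57.5 kcal/mol in electronic energy between the minima at the two ends of the path at B3LYP-D3(BJ)/def2-SVP in the gas phase.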